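`N[CH:4](O)[O:2][CH:7]=O`

Both reactions share one skeleton. An amino group sits on C4, C4 bears H4, and C4 is joined through O2 to the formyl carbon C7. In both, the former H4 is found on C7 in the product, where it belongs to `[CH2:7]=O`. The bond C7-H4 forms, C4-H4 breaks, C7-O2 breaks, and C4-O2 rises to a double bond. The four atoms C4, H4, C7 and O2 make up a ring of four at the saddle point.

What is changed? One group on C4. In the hydroxy member, `N[CH:4](O)[O:2][CH:7]=O`, C4 carries a hydroxy group; in the hydrogen member, `N[CH2:4][O:2][CH:7]=O`, a hydrogen stands in its place. The varied group therefore sits directly on a reacting atom, the carbon that gives up H4 and becomes the carbonyl carbon of `NC(=O)O` or `NC=O`.

Three things are open. How high is each barrier? What does C4 look like at each saddle point? Where does each step come out in energy?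

A word on the numbers before the barriers: what follows is electronic energy at B3LYP-D3/TZVP in the gas phase wherever nothing else is named, with each barrier counted from the reactant as the data set optimised it on its own. The energies are the RGD1 data set's own, at B3LYP-D3/TZVP; the set assigned each saddle point to its reaction with a trained classifier and reports no path followed from any of them at a DFT level; bond orders and charges are ours, at B3LYP-D3(BJ)/def2-SVP on the data set's geometries.

How high are the barriers? The calculation gives this result: from the hydrogen member to the hydroxy member the barrier in electronic energy at B3LYP-D3/TZVP in the gas phase (above the reactant as the data set optimised it on its own) goes down by 7.9 kcal/mol, from 62.8 kcal/mol to 54.9 kcal/mol.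

Now to the two saddle points, and a word on terms: by bond order is meant the Wiberg bond order in the IAO basis, by charge the IAO charge, at B3LYP-D3(BJ)/def2-SVP on the data set's geometries.

The changed group stands on C4. What charge does that carbon carry at the saddle point? According to the calculation, the charge on C4 at the transition state of the hydrogen member, 0.25 e, is more negative than that at the transition state of the hydroxy member, 0.54 e.

C7 takes on H4 and gives up O2. How do these two bonds at C7 compare within each member? For the hydroxy compound the calculation finds that C7-H4 and C7-O2 are about equally far along at the transition state of the hydroxy member. For its partner it finds that C7-H4 and C7-O2 are about equally far along at the transition state of the hydrogen member.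

Where does each saddle point stand between its two sides? By the calculated bond orders, the transition state is central in both members.

What of the other reacting atoms, and of how evenly the bonds change? The calculation finds that the two members are about the same in the mean share of their change in bond order that the three forming and breaking bonds have made, the charge on H4, the charge on O2, the charge on C7 and the synchronicity, all at the transition state.

Last comes the energy of the products, formaldehyde and its carbonyl partner. On that question the calculation finds that the reaction energy in electronic energy at B3LYP-D3/TZVP in the gas phase (between the molecules of the two sides, each as the data set optimised it on its own) for the hydroxy member, 10.3 kcal/mol, is lower than that for the hydrogen member, 15.3 kcal/mol.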